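Take the step as drawn, `Cc1cc[c:7]([O:4]/[CH:8]=[N:3]/c2ccccc2)cc1>>Cc1cc[c:7]([N:3](c2ccccc2)[CH:8]=[O:4])cc1`, and read off the groups at its reacting atoms. The step drawn here, read from left to right, is a Chapman rearrangement.

What do you see on the left? A chain of three atoms, O4, C8 and N3, links two benzene rings. One ring is joined to the chain through its ring carbon C7, which bears O4, and it carries a methyl group para to C7. The other ring is a plain phenyl group, and it sits on N3. What does C8 carry? One hydrogen, and its two bonds into the chain: a single bond to O4 and a double bond to N3. O4 has two neighbours, C7 and C8. N3 also has two, C8 and the phenyl ring.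

Now look at the right-hand side. Where has the methyl-bearing ring gone? It has moved from oxygen to nitrogen, and it still stands on C7. The bond C7-O4 breaks, and the new bond C7-N3 forms. Within the chain, O4-C8 rises to a double bond and C8-N3 drops to a single bond. How many bonds change, then? Four: one forms, one breaks, and two change their order. The methyl group, the phenyl group and the hydrogen on C8 stay where they are drawn. What is new in the product? N3 now bears three carbon neighbours, and O4 bears C8 alone, as the oxygen of a formyl group on nitrogen.

Barriers from the reactant at its lowest located minimum, in electronic energy, in the gas phase, on geometries optimised at B3LYP-D3(BJ)/def2-SVP. This step's barrier is 46.8 kcal/mol at B3LYP/def2-SVP and 45.3 kcal/mol at B3LYP-D3(BJ)/def2-SVP: it moves by -1.5 kcal/mol. The class's own record, 102 steps computed alike: a median move of -0.3 kcal/mol, eight of ten from -1.2 kcal/mol to +0.2 kcal/mol: this step lies under the lower end of that span. A small median move, -0.3 kcal/mol: on a next step of this class computed alike allow for 0.9 kcal/mol around the barrier at B3LYP/def2-SVP with the median added: so near the sum came to the barrier at B3LYP-D3(BJ)/def2-SVP in eight of ten or more of these steps. On this step itself 46.8 kcal/mol with the median added gives 46.5 kcal/mol, 1.2 kcal/mol from the 45.3 kcal/mol at B3LYP-D3(BJ)/def2-SVP: outside that allowance.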